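Question: for the addition of the azide `N#CC[N:7]=[N+:4]=[N-:6]` to the alkene `[CH2:9]=[CH:2]COC`, how high is the barrier, and how does that number depend on the level at which it is evaluated?

Answer. The bonds change within a ring of five atoms at the saddle point, made up of N7, N4 and N6 of the azide and C2 and C9 of the alkene. With labels, the reaction is `N#CC[N:7]=[N+:4]=[N-:6].COC[CH:2]=[CH2:9]>>COC[C@@H:2]1[N:6]=[N:4][N:7](CC#N)[CH2:9]1`. N7 carries the cyanomethyl group and N6 is the terminal nitrogen with the formal negative charge. C9 is the methylene end of the alkene, and C2 bears the methoxymethyl group. Two bonds form: N7-C9 forms and N6-C2 forms. C9-C2 drops to a single bond, and N7-N4 drops to a single bond as well. The product `COC[C@H]1CN(CC#N)N=N1` is a five-membered heterocycle that keeps one nitrogen-nitrogen double bond.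

The saddle point and the minima on both sides were optimised at B3LYP-D3(BJ)/def2-SVP in the gas phase; every other level named below is a single point on those geometries. What does the climb cost at the geometry's own level? What does each of the other levels make of the same geometries? One convention comes before the energies: unless something else is named, an energy here is an electronic energy at B3LYP-D3(BJ)/def2-SVP in the gas phase, and a barrier is counted from the separated molecules.

For the step as optimised, the calculation finds a barrier in electronic energy above the separated molecules at B3LYP-D3(BJ)/def2-SVP in the gas phase that comes to 11.6 kcal/mol. The energy of the reaction itself appears as a -33.4 kcal/mol reaction energy in electronic energy between the separate, relaxed molecules of the two sides at B3LYP-D3(BJ)/def2-SVP in the gas phase.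

Next come the two levels with the same functional name and no dispersion term. On those geometries the outcome is a barrier in electronic energy above the separated molecules at B3LYP/def2-SVP//B3LYP-D3(BJ)/def2-SVP in the gas phase that comes to 18.8 kcal/mol. As for the shift, set against B3LYP-D3(BJ)/def2-SVP, B3LYP/def2-SVP//B3LYP-D3(BJ)/def2-SVP raises the barrier, counted from the separated molecules, by 7.2 kcal/mol, both in electronic energy in the gas phase. With the other basis set the result is a barrier in electronic energy above the separated molecules at B3LYP/6-31G(d)//B3LYP-D3(BJ)/def2-SVP in the gas phase that comes to 16.4 kcal/mol. Here, set against B3LYP-D3(BJ)/def2-SVP, B3LYP/6-31G(d)//B3LYP-D3(BJ)/def2-SVP raises the barrier, counted from the separated molecules, by 4.8 kcal/mol, both in electronic energy in the gas phase.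

Then the two levels of the second functional name, one basis set after the other. On the same geometries one obtains a barrier in electronic energy above the separated molecules at PBE0-D3(BJ)/def2-SVP//B3LYP-D3(BJ)/def2-SVP in the gas phase that comes to 11.7 kcal/mol. In this case, set against B3LYP-D3(BJ)/def2-SVP, PBE0-D3(BJ)/def2-SVP//B3LYP-D3(BJ)/def2-SVP moves the barrier, counted from the separated molecules, by 0.2 kcal/mol, which counts as about the same, both in electronic energy in the gas phase. Its reaction energy is a -41.0 kcal/mol reaction energy in electronic energy between the separate, relaxed molecules of the two sides at PBE0-D3(BJ)/def2-SVP//B3LYP-D3(BJ)/def2-SVP in the gas phase. With the second basis set, again on those geometries, there is a barrier in electronic energy above the separated molecules at PBE0-D3(BJ)/def2-TZVP//B3LYP-D3(BJ)/def2-SVP in the gas phase that comes to 14.5 kcal/mol. For this level, set against B3LYP-D3(BJ)/def2-SVP, PBE0-D3(BJ)/def2-TZVP//B3LYP-D3(BJ)/def2-SVP raises the barrier, counted from the separated molecules, by 2.9 kcal/mol, both in electronic energy in the gas phase.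

One level remains, and it has a barrier in electronic energy above the separated molecules at ωB97X-D/6-311+G(d,p)//B3LYP-D3(BJ)/def2-SVP in the gas phase that comes to 16.2 kcal/mol. Set against B3LYP-D3(BJ)/def2-SVP, ωB97X-D/6-311+G(d,p)//B3LYP-D3(BJ)/def2-SVP raises the barrier, counted from the separated molecules, by 4.7 kcal/mol, both in electronic energy in the gas phase.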